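`C[C:7](=[O:6])[C:4](C)(C)[C:1](N)=O`

Notes to self on the acyl shift. C1-O6 forms and C1-C4 breaks; that is the whole list of bonds made and broken. Alongside, C7-O6 drops to a single bond and C7-C4 rises to a double bond, as the drawn structures show.

The starting material is `C[C:7](=[O:6])[C:4](C)(C)[C:1](N)=O`. C4 is the quaternary carbon: it carries two methyl groups, the ketone carbon C7 and the amide carbon C1. O6 is the ketone oxygen on C7. The carbamoyl group has to leave C4 and land on O6, which gives `C[C:7]([O:6][C:1](N)=O)=[C:4](C)C`, where O6 links C7 to C1 and C4 is one end of the new alkene. The reacting atoms C1, C4, C7 and O6 form a ring of four atoms at the saddle point.

The saddle point and the minima on both sides were optimised at B3LYP-D3(BJ)/def2-SVP; the other levels are single points on those structures. Questions to keep in mind. How high is the barrier for this migration? What do the other levels give for it? What does the product cost against the reactant? What does the dispersion term do?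

Convention for these notes: energies are given in electronic energy at B3LYP-D3(BJ)/def2-SVP in the gas phase, unless something else is named, and a barrier is counted from the minimum at the reactant end of the path.

Barriers come before anything else: keeping the structures of the saddle point and of the minima on both sides as B3LYP-D3(BJ)/def2-SVP gave them, the barrier in electronic energy above the minimum at the reactant end of the path in the gas phase is 66.8 kcal/mol at B3LYP-D3(BJ)/def2-SVP, 66.2 kcal/mol at B3LYP/def2-SVP and 69.1 kcal/mol at M06-2X/def2-TZVP.

Reaction energies next, in the same order of levels. The geometry's own level yields a reaction energy of 10.6 kcal/mol in electronic energy between the minima at the two ends of the path at B3LYP-D3(BJ)/def2-SVP in the gas phase. With the dispersion term left out, the single points give a reaction energy of 8.9 kcal/mol in electronic energy between the minima at the two ends of the path at B3LYP/def2-SVP//B3LYP-D3(BJ)/def2-SVP in the gas phase. The third entry is a reaction energy of 8.7 kcal/mol in electronic energy between the minima at the two ends of the path at M06-2X/def2-TZVP//B3LYP-D3(BJ)/def2-SVP in the gas phase.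

Now the shifts in the barrier against the geometry's own level. On the dispersion term: at B3LYP-D3(BJ)/def2-SVP, in electronic energy, the D3(BJ) dispersion term moves the barrier, counted from the minimum at the reactant end of the path, by 0.6 kcal/mol, which counts as about the same. For the remaining level, in electronic energy in the gas phase, the change from B3LYP-D3(BJ)/def2-SVP to M06-2X/def2-TZVP//B3LYP-D3(BJ)/def2-SVP raises the barrier, counted from the minimum at the reactant end of the path, by 2.4 kcal/mol.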